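What could the forecaster see? The structures, the list of bonds that change, and the question. It saw no energy and no distance. I start from the same place.

The reactant is `O=CC[C@H]1CO1`, with labels `O=[CH:4][CH2:1][C@H:7]1CO1`. C4 is the aldehyde carbon. C1 is the methylene carbon next to it. C7 is the carbon of the three-membered oxygen ring that carries H7. The products are `C=C1CO1` and `C=O`.

I go through the bonds one by one. C7-H7 breaks. C4-H7 forms. C4-C1 breaks. C1-C7 rises to a double bond. H7 moves from the ring carbon to the aldehyde carbon, and the aldehyde carbon leaves with it. The small ring stays closed, now with a methylene group double-bonded to it.

Now the forecaster's line of thought. The forecaster reasoned that C7 would have to become trigonal while still a member of the small ring. It thought that this would make the product side costly, so the saddle point should lie toward the products. The forecaster argued that a hydrogen moving from carbon to carbon would be intrinsically demanding. The forecaster judged that the new bond at C4 would be an ordinary one, and it expected no special driving force from the carbonyl group. The penalty of the product ring should, in the forecaster's view, push the barrier further up. For the geometry, the forecaster pictured the old bond to H7 as stretched beyond the length of the new one. It expected C4-H7 to be close to made and C7-H7 to be substantially broken.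

I turn to the calculation. I take the geometry of the saddle point and look at H7 and its new partner. The optimised structure has a C4-H7 distance of 1.25 Å at the transition state. On that distance, the forecast of 1.35 Å for C4-H7 was 0.10 Å too long, which counts as a hit. Then the old partner of H7: the same structure shows a C7-H7 distance of 1.73 Å. The forecast of 1.45 Å for C7-H7 was 0.28 Å too short.

How far have the bonds come? A convention is needed here: bond orders are Wiberg bond orders in the IAO basis and charges are IAO charges, at B3LYP-D3(BJ)/def2-SVP. C4-H7 has made 71% of its change in bond order at the transition state, and C7-H7 has made 80% of its change in bond order. The carbon-carbon bond is next: C4-C1 has made 32% of its change in bond order. Across the set, the three forming and breaking bonds have made 61% of their change in bond order on average. Where the saddle point lies: the blind forecast that the transition state would be late holds: the saddle point is late.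

The energy remains. For what comes now, the level is ωB97M-V/def2-TZVP//B3LYP-D3(BJ)/def2-SVP in the gas phase and the energies are given in electronic energy, unless something else is named; a barrier is counted from the minimum at the reactant end of the path. The ends of the path are separated by a reaction energy of 34.1 kcal/mol in electronic energy between the minima at the two ends of the path at ωB97M-V/def2-TZVP//B3LYP-D3(BJ)/def2-SVP in the gas phase. The climb to the saddle point comes out as a barrier in electronic energy above the minimum at the reactant end of the path at ωB97M-V/def2-TZVP//B3LYP-D3(BJ)/def2-SVP in the gas phase that comes to 84.0 kcal/mol. As to the height, the blind forecast of 62.0 kcal/mol for the barrier in electronic energy above the minimum at the reactant end of the path at ωB97M-V/def2-TZVP//B3LYP-D3(BJ)/def2-SVP in the gas phase was 22.0 kcal/mol too low.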